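`CC/[N:7]=[C:3](\C)[N:6](c1ccco1)[C:8](C)=O`

Bonds C8-N7 and C8-N6 are where you start: which of them has to be made and which has to be broken in `CC/[N:7]=[C:3](\C)[N:6](c1ccco1)[C:8](C)=O>>CC[N:7](/[C:3](C)=[N:6]/c1ccco1)[C:8](C)=O`? As drawn, from left to right, this step is a 1,3-shift of an acyl group between the two nitrogens of an amidine. Look at the left side. You have one molecule, and its carbon C3 carries a methyl group and is bonded to both nitrogens, N6 and N7. To N7 it is joined by a double bond, to N6 by a single bond. What does each nitrogen bear? N7 bears an ethyl group beside its double bond to C3. N6 has three single bonds: one to C3, one to C8 and one to a furan ring. That ring has five atoms, four carbons and one oxygen, and N6 is attached at a ring carbon next to the oxygen. And C8? It is the carbonyl carbon of an acetyl group, with a double bond to its oxygen, a methyl group of its own and a third bond that runs to N6. Neither nitrogen bears a hydrogen, and no atom carries a formal charge. Now count the changes. C8-N6 breaks and C8-N7 forms. Between the same nitrogens and C3, C3-N7 drops to a single bond and N6-C3 rises to a double bond. What is new on the right? N7 now bears the acetyl group, the ethyl group and C3, all through single bonds, and N6 bears the furan ring and its new double bond to C3.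

The geometries come from B3LYP-D3(BJ)/def2-SVP; the barriers, electronic energies in the gas phase, count from the reactant at its lowest located minimum. This step's barrier reads 28.6 kcal/mol at M06-2X/def2-TZVP and 27.8 kcal/mol at ωB97M-V/def2-TZVP, a move by -0.8 kcal/mol. Eight of ten of the 30 steps of its class computed alike show a move between -2.0 kcal/mol and -1.3 kcal/mol, with a median of -1.8 kcal/mol: this step lies over the upper end of that span. The barrier at M06-2X/def2-TZVP with the class's median added came within 0.5 kcal/mol of the barrier at ωB97M-V/def2-TZVP in eight of ten or more of these steps: allow for as much on a next step of the class. Tried on this step: 26.8 kcal/mol expected, 27.8 kcal/mol found at ωB97M-V/def2-TZVP: off by 1.0 kcal/mol, outside the allowance.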